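Which bonds have to be made and broken here, by their atom labels? Put the labelled reaction in front of you: `c1ccc([C:2]#[N+:8][CH2-:3])cc1.Fc1cccc([C:4]#[CH:5])c1>>Fc1cccc([C:4]2=[CH:5][C:2](c3ccccc3)=[N:8][CH2:3]2)c1`. The step drawn here, read from left to right, is a 1,3-dipolar cycloaddition of a nitrile ylide to an alkyne.

Start with the left side, and look at what each reacting atom carries. The nitrile ylide `[CH2-:3][N+:8]#[C:2]c1ccccc1` has a chain of three heavy atoms: C2, N8 and C3. C2 bears a phenyl ring and is drawn with a triple bond to N8. N8 carries a formal plus charge and is bonded to C3. C3 is a methylene end: it has two hydrogens and a formal minus charge, and no other substituent. The alkyne `[CH:5]#[C:4]c1cccc(F)c1` has its triple bond between C4 and C5. C5 is the terminal carbon and bears one hydrogen. C4 bears a benzene ring, and that ring has a fluorine in the meta position to the alkyne.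

Now, which bonds form? Two of them: C2-C5 and C3-C4. C2-C5 joins the phenyl-bearing carbon of the ylide to the hydrogen-bearing carbon of the alkyne. C3-C4 joins the methylene end to the alkyne carbon with the fluorinated ring. And which bonds break? None as drawn: every atom of both molecules is there in the product. C5-C4 is drawn triple in the alkyne and double in the product.

What does the product `Fc1cccc([C:4]2=[CH:5][C:2](c3ccccc3)=[N:8][CH2:3]2)c1` hold that is new? A five-membered ring, closed by the two new bonds, with N8 as its nitrogen, a double bond from N8 to C2, and no formal charge. C2 keeps its phenyl ring, C4 its fluorinated ring, C5 its hydrogen and C3 its two hydrogens, with C5 standing between the two ring-bearing carbons.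

Both barriers count from the separated molecules, at B3LYP-D3(BJ)/def2-SVP, with geometries and harmonic frequencies of that level, as ideal gases at 298.15 K and 1 atm each; in this class two molecules meet at the saddle point. Added here are the changes in zero-point energy and thermal enthalpy and the entropy term, which is minus the temperature times the change in entropy. The barrier goes from 3.8 kcal/mol in electronic energy to 15.7 kcal/mol in free energy: by +11.9 kcal/mol. By itself the entropy term is +11.4 kcal/mol: two molecules that moved freely are one unit at the saddle point, and that motion is now vibration. Over 31 counted reactions of the class: a median of +12.4 kcal/mol, +11.3 kcal/mol to +13.9 kcal/mol for four in five; here it lies inside that range. What to try on a further reaction of the class: add 12.4 kcal/mol, allow a margin of 1.5 kcal/mol; at least four cases in five stayed inside that. 3.8 kcal/mol plus 12.4 kcal/mol makes 16.2 kcal/mol; computed: 15.7 kcal/mol; the gap, 0.5 kcal/mol, lies inside the margin.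

How often such an estimate holds was counted on some computed cases of the class; for further cases it may hold less often.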